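`C[C:3]#[N+:8][N-:9][C:6](c1ccccc1F)=[CH2:1]`

Methyl on C3, a fluorophenyl group with its fluorine ortho on C6, and two hydrogens on the methylene end C1: those are the groups at the reacting atoms of `C[C:3]#[N+:8][N-:9][C:6](c1ccccc1F)=[CH2:1]`. The open chain between those end carbons is easy to trace. C3 is triple-bonded to N8, which carries a formal plus charge; N8 is singly bonded to N9, which carries a formal minus charge; N9 is singly bonded to C6; and C6 is double-bonded to C1. The molecule is neutral overall, and the aryl ring is the only ring it has.

The two ends of this five-atom chain meet: C3-C1 forms, and it is the one new sigma bond here. No bond breaks outright. In the same step, C3-N8 drops to a double bond, N9-C6 rises to a double bond, and C6-C1 drops to a single bond.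

The product `C[C:3]1=[N:8][N:9]=[C:6](c2ccccc2F)[CH2:1]1` has one new ring of five atoms, with the two nitrogens adjacent in it. C1 now bears two ring carbons and its two hydrogens, and N8 and N9 now carry no formal charge.

We have computed 36 reactions of this reaction's class ourselves and counted them into a card (a summary in numbers, counted over reactions of one class); as drawn, each of them is a 1,5-electrocyclisation of an N-vinyl nitrile imine; without exception they start from an N-vinyl nitrile imine with methyl on the nitrile carbon and a group on the vinyl carbon that bears nitrogen. At ωB97M-V/def2-TZVP//B3LYP-D3(BJ)/def2-SVP in the gas phase, all energies are electronic; a barrier counts from the minimum at the reactant end of the path. With 14.4 kcal/mol as their median, eight of ten of the card's barriers fall between 12.4 kcal/mol and 15.4 kcal/mol. How far the median of the others carries as an estimate, the members show: left out in turn and given it, they are missed by 0.9 kcal/mol on the mean; for 86% of them it lies within two kcal/mol. Without this reaction in the count the card's median, its estimate, is 14.3 kcal/mol. This reaction's own calculation finds a barrier of 14.6 kcal/mol. Among the card's barriers this one lies inside the span that holds eight of ten. The estimate came out 0.3 kcal/mol too low, a miss smaller than the card's mean error of 0.9 kcal/mol. At the saddle point, eight of ten of the card's reactions show C3-C1 at 2.40 Å to 2.48 Å; estimate 2.42 Å, calculation 2.40 Å.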